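`C[C@@:3]1([CH:7]=O)[CH:8]=[CH:9][CH:1]=[C:4]1Cl>>C[C:3]1=[C:4](Cl)[CH:1]=[CH:9][C@H:8]1[CH:7]=O`

`C[C@:3]1([CH:7]=O)[CH:8]=[CH:9][CH:1]=[C:4]1c1ccc([N+](=O)[O-])cc1>>C[C:3]1=[C:4](c2ccc([N+](=O)[O-])cc2)[CH:1]=[CH:9][C@@H:8]1[CH:7]=O`

As drawn, from left to right, either reaction is a [1,5]-sigmatropic shift of an acyl group around a cyclopentadiene ring.

Both reactions share one skeleton: a five-membered carbon ring with two ring double bonds, a quaternary ring carbon that carries a methyl group and a formyl group, and one substituent on a doubly bonded ring carbon beside that quaternary carbon. In the labelled drawings the quaternary carbon is C3 and the formyl carbon is C7, and the ring runs from C3 through C8, C9, C1 and C4 back to C3, with double bonds at C8-C9 and C1-C4. In the chloro member and the 4-nitrophenyl member alike, the new bond C7-C8 forms and C7-C3 breaks, so the formyl group passes from C3 to the neighbouring ring carbon C8. In the same step C3-C4 rises to a double bond, C9-C1 rises to a double bond, C8-C9 drops to a single bond and C1-C4 drops to a single bond. The one group that is changed sits on C4: a chlorine atom in the chloro member, and a benzene ring bearing a nitro group opposite its point of attachment in the 4-nitrophenyl member. Neither of the two bonds that form or break ends at C4. This atom stands next to C3, the carbon that gives up the formyl group, and two ring bonds from C8, the carbon that receives it. Each product is a cyclopentadiene isomeric with its reactant, with the formyl group and a hydrogen on the saturated ring carbon C8, the methyl group on C3 and the changed group on C4.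

Either member's barrier starts from the reactant at its lowest located minimum; which barrier is the lower is said only for gaps over 1.0 kcal/mol; no structure is optimised anew in the solvent model: the geometries are the gas-phase ones; all barriers here are electronic energies from one level, B3LYP-D3(BJ)/def2-SVP.

For the chloro member the barrier in the gas phase is 14.0 kcal/mol, for the 4-nitrophenyl member it is 15.3 kcal/mol; the gap is 1.3 kcal/mol, and the lower barrier is the chloro member's.

The barriers in a conductor-like polarizable continuum model of acetonitrile are 14.3 kcal/mol for the chloro member and 15.7 kcal/mol for the 4-nitrophenyl member; the chloro member's is the lower by 1.4 kcal/mol.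

Between the gas phase and the conductor-like model of acetonitrile the two barriers move by +0.3 kcal/mol (the chloro member) and +0.4 kcal/mol (the 4-nitrophenyl member); the gap, the 4-nitrophenyl member's barrier less the chloro member's, goes from +1.3 kcal/mol to +1.4 kcal/mol: a move of 0.1 kcal/mol.

Over 119 counted pairs, made of 98 reactions of this class, the sizes of the moves have these medians: 0.4 kcal/mol for a barrier, 0.3 kcal/mol for a gap; for eight of ten gaps the move is 0.7 kcal/mol or less; of the 33 pairs whose gap is called in the gas phase, the order in the conductor-like model of acetonitrile is the same in 28, the reverse in none and too close to call in 5; the class's count takes in this pair too.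

For a further pair of this class, what the gap is in the gas phase serves as the estimate in the conductor-like model of acetonitrile, and eight of ten stay within 0.7 kcal/mol of that; the barriers themselves move somewhat further: 0.4 kcal/mol in the median against 0.3 kcal/mol, less than twice as far; these numbers are on the change of medium alone, not on how true the continuum model is.

Here the gap moves by 0.1 kcal/mol, which is within the allowance of 0.7 kcal/mol; and the order stands: the lower barrier is the chloro member's in the gas phase and in the conductor-like model of acetonitrile.

How often such an estimate holds was counted on some computed cases of the class; for further cases it may hold less often.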